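`C[Si](C)(C)[C@H:4]1[C:5](=O)[CH:3]=[C:9]1C1CC1`

The bond that has to break is C5-C4, while in the same step C5-C3 rises to a double bond, C9-C4 rises to a double bond and C3-C9 drops to a single bond. With these labels in place, the reaction is `C[Si](C)(C)[C@H:4]1[C:5](=O)[CH:3]=[C:9]1C1CC1>>C[Si](C)(C)/[CH:4]=[C:9](/C1CC1)[CH:3]=[C:5]=O`. No bond forms between atoms that stand apart in the reactant: each carbon-carbon link of the product's chain is one that the ring already holds, drawn with a new order.

The reactant, `C[Si](C)(C)[C@H:4]1[C:5](=O)[CH:3]=[C:9]1C1CC1`, is a ketone built on a four-membered carbocycle that also contains one carbon-carbon double bond. Going round the ring, the carbonyl carbon C5 is bonded to C4 and to C3; C3 carries one hydrogen and is double-bonded to C9; and C9 is bonded back to C4. C4 is the stereocentre of the reactant and bears a trimethylsilyl group and one hydrogen. C9 bears a cyclopropyl group. The trimethylsilyl group therefore stands on one end of the bond that breaks, and the cyclopropyl group stands on the ring carbon next to that end.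

The product, `C[Si](C)(C)/[CH:4]=[C:9](\[CH:3]=[C:5]=O)C1CC1`, is an isomer of the reactant and an open chain. At one end lies a ketene unit, in which C5 keeps its oxygen and is double-bonded to C3. C3 keeps its hydrogen and is joined to C9. The cyclopropyl group stays on C9, and C9 is double-bonded to C4. The trimethylsilyl group stays on C4, which now ends the chain and still carries its one hydrogen; the stereocentre of the reactant is gone. As drawn, the trimethylsilyl and cyclopropyl groups lie on opposite sides of the double bond between C4 and C9, and the trimethylsilyl group lies on the same side as C3.

For this reaction's class there is a card, counted over 35 reactions that we computed ourselves; as drawn, each is an electrocyclic ring opening of a cyclobutenone to a vinylketene, and each has a path that joins its two ends; all of them are computed here along the path that forms the new stereogenic double bond in the (Z) form, start from a cyclobutenone with a group at position 4, and have an alkyl group as their varied group. At ωB97M-V/def2-TZVP//B3LYP-D3(BJ)/def2-SVP in the gas phase, all energies are electronic; a barrier counts from the minimum at the reactant end of the path. On the card the middle eight tenths of the barriers run from 25.5 kcal/mol to 37.3 kcal/mol, around a median of 31.8 kcal/mol. As an estimate for a member left out, the median of the others has a mean absolute error of 3.9 kcal/mol; for 34% of the members it lies within two kcal/mol. For this reaction the estimate, the median of the other members, is 32.0 kcal/mol. The barrier from the calculation itself is 23.7 kcal/mol. This barrier lies under the lower end of the span in which eight of ten of the card's barriers lie. The estimate came out 8.3 kcal/mol too high, a miss larger than the card's mean error of 3.9 kcal/mol. At the saddle point, C5-C4: between 2.10 Å and 2.17 Å in eight of ten of the card's reactions, 2.12 Å by the card's estimate, 2.15 Å in the calculation. Judged by how far the bond changes have come, the transition state is central.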